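`C[C@H:4]1[CH:8]=[C:9](C=O)[CH2:5][C:6]1=[O:7]>>C/[CH:4]=[CH:8]/[C:9](C=O)=[CH2:5].[C-:6]#[O+:7]`

`C[C@@H:4]1[CH:8]=[C:9](c2ncco2)[CH2:5][C:6]1=[O:7]>>C/[CH:4]=[CH:8]/[C:9](c1ncco1)=[CH2:5].[C-:6]#[O+:7]`

One class holds both reactions shown: taken from left to right as drawn, either one is a cheletropic loss of carbon monoxide from a cyclic ketone to a diene.

The formyl member and the oxazol-2-yl member have the same ring on the left-hand side: five atoms, C4, C8, C9, C5 and C6, with a ketone at C6, its oxygen O7, a methyl group on C4 and a double bond C8-C9. On the right-hand side of each reaction stand two molecules: an open-chain diene and carbon monoxide, made up of C6 and O7. Two bonds break, C4-C6 and C5-C6, and the ring is gone. C4-C8 rises to a double bond. C9-C5 rises to a double bond, with C5 as a methylene end. C8-C9 drops to a single bond. C6-O7, a double bond on the left, is drawn as a triple bond on the right, with a formal negative charge on C6 and a formal positive charge on O7. The one group that is changed sits on C9: a formyl group in the formyl member, and in the oxazol-2-yl member an oxazole ring joined through its carbon between nitrogen and oxygen. On the left, C9 is a ring atom bonded to C8 and C5, one atom away from C6. On the right, the group stays on C9, the inner diene carbon between C8 and C5, and so it sits directly on an atom whose bonds change.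

Lower means further towards the negative; at 1.0 kcal/mol or less apart, two reaction energies are too close to call; structures are not part of the comparison: reactants and products are those optimised at B3LYP-D3(BJ)/def2-SVP for both levels; right-hand side less left-hand side, taken between the separate, relaxed molecules of the two sides: that is either member's reaction energy; only the level changes; the reaction energies stay electronic and in the gas phase.

At B3LYP/def2-SVP the formyl member shows a reaction energy of 24.6 kcal/mol, the oxazol-2-yl member one of 26.2 kcal/mol: a difference of 1.6 kcal/mol, and the formyl member lies lower.

For the reaction energy at B3LYP-D3(BJ)/def2-SVP the calculation returns 28.5 kcal/mol for the formyl member and 29.9 kcal/mol for the oxazol-2-yl member, so that the formyl member lies 1.4 kcal/mol lower.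

Subtracting the formyl member's reaction energy from the oxazol-2-yl member's gives the energy of a formal exchange: the oxazol-2-yl member's reaction forwards, the formyl member's backwards.

From B3LYP/def2-SVP to B3LYP-D3(BJ)/def2-SVP, +3.9 kcal/mol is the shift of the formyl member's reaction energy and +3.7 kcal/mol that of the oxazol-2-yl member's; the difference reads +1.6 kcal/mol at B3LYP/def2-SVP and +1.4 kcal/mol at B3LYP-D3(BJ)/def2-SVP and so changes by 0.2 kcal/mol.

Within the class (320 counted pairs from 264 reactions), the median shift of a reaction energy is 3.9 kcal/mol in size, the median change of a difference 0.2 kcal/mol; eight in ten differences change by 0.4 kcal/mol or less; ranking is possible at B3LYP/def2-SVP for 192 pairs: at B3LYP-D3(BJ)/def2-SVP the ranking comes out the same in 178, opposite in none, too close to call in 14; this pair is part of that count.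

If the pair is a new one of this class, the difference at B3LYP/def2-SVP serves as the estimate at B3LYP-D3(BJ)/def2-SVP, to within 0.4 kcal/mol eight times out of ten; the lower member stays the lower in 178 of 192 pairs that can be ranked; single reaction energies are shifted at least twice as much, 3.9 kcal/mol against 0.2 kcal/mol in the median; the accuracy of either level is not what these counts test.

This pair's own difference changes by 0.2 kcal/mol between the two settings, within the rule's 0.4 kcal/mol; at B3LYP/def2-SVP as at B3LYP-D3(BJ)/def2-SVP, the lower reaction energy belongs to the formyl member.

How often such an estimate holds was counted on some computed cases of the class; for further cases it may hold less often.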